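Start with the drawing: `C1C[C:6](=[CH2:7])[C:1]1=[CH2:9].C1CC([CH:2]=[O:8])C1>>C1CC([C@H:2]2[CH2:9][C:1]3=[C:6](CC3)[CH2:7][O:8]2)C1`. On one side you have a four-membered ring carrying two methylene ends, C7 on C6 and C9 on C1, and C1 and C6 are neighbours in that ring. On the other side you have an aldehyde with a cyclobutyl group on C2, the carbon of the carbonyl group. What has to happen? C9-C2 forms and C7-O8 forms, C1-C6 rises to a double bond, and C9-C1, C6-C7 and C2-O8 each drop to a single bond. As drawn, from left to right, this step is a hetero-Diels-Alder reaction of a diene with a heterodienophile.

How high should the climb be, and how much energy should come out? The forecaster reasoned that the four-membered ring would hold the two methylene ends ready for reaction. It judged that the unactivated aldehyde should be a weak partner. The forecaster expected the new double bond inside the small ring to cost energy. It concluded that the reaction should still run downhill.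

Before any height, one convention: what follows is electronic energy at ωB97M-V/def2-TZVP on geometries from B3LYP-D3(BJ)/def2-SVP in the gas phase, with each barrier counted from the separated molecules, wherever nothing else is named. The transition state has its reacting atoms in a ring of six atoms, and it is endo, with cyclobutyl as the reference group. The calculation finds a barrier of 24.9 kcal/mol in electronic energy above the separated molecules at ωB97M-V/def2-TZVP//B3LYP-D3(BJ)/def2-SVP in the gas phase. On the height of this saddle point, the blind forecast of 26.0 kcal/mol for the barrier in electronic energy above the separated molecules at ωB97M-V/def2-TZVP//B3LYP-D3(BJ)/def2-SVP in the gas phase lies 1.1 kcal/mol over the calculated value and counts as a hit.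

Now, what do the vibrations do to that number? With the zero-point term you read a barrier of 27.0 kcal/mol in electronic energy with zero-point energy above the separated molecules at ωB97M-V/def2-TZVP//B3LYP-D3(BJ)/def2-SVP in the gas phase. The enthalpy of activation is the heat content of the saddle point minus that of the separated molecules, with the zero-point and thermal terms added to the electronic energy. Here you read a barrier of 26.0 kcal/mol in enthalpy above the separated molecules at ωB97M-V/def2-TZVP//B3LYP-D3(BJ)/def2-SVP in the gas phase. Free energy then brings a barrier of 40.7 kcal/mol in free energy (harmonic, 1 atm) above the separated molecules at ωB97M-V/def2-TZVP//B3LYP-D3(BJ)/def2-SVP in the gas phase. The other treatment of the low modes gives a barrier of 40.8 kcal/mol in free energy (low modes after Grimme, 1 atm) above the separated molecules at ωB97M-V/def2-TZVP//B3LYP-D3(BJ)/def2-SVP in the gas phase. The other standard state gives a barrier of 38.8 kcal/mol in free energy (harmonic, 1 M) above the separated molecules at ωB97M-V/def2-TZVP//B3LYP-D3(BJ)/def2-SVP in the gas phase. Make both changes and you arrive at a barrier of 38.9 kcal/mol in free energy (low modes after Grimme, 1 M) above the separated molecules at ωB97M-V/def2-TZVP//B3LYP-D3(BJ)/def2-SVP in the gas phase.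

What if you keep the geometries and change the level? One set of structures, the saddle point and the minima on both sides as optimised at B3LYP-D3(BJ)/def2-SVP, gives a barrier in electronic energy above the separated molecules in the gas phase of 19.6 kcal/mol at B3LYP-D3(BJ)/def2-SVP, 23.7 kcal/mol at B3LYP-D3(BJ)/def2-TZVP, 17.0 kcal/mol at PBE0-D3(BJ)/def2-SVP, 19.8 kcal/mol at PBE0-D3(BJ)/def2-TZVP and 24.9 kcal/mol at ωB97M-V/def2-TZVP. How far does each one move against the level of the geometry? Set against B3LYP-D3(BJ)/def2-SVP, B3LYP-D3(BJ)/def2-TZVP//B3LYP-D3(BJ)/def2-SVP raises the barrier, counted from the separated molecules, by 4.1 kcal/mol; both barriers are in electronic energy in the gas phase. Next, set against B3LYP-D3(BJ)/def2-SVP, PBE0-D3(BJ)/def2-SVP//B3LYP-D3(BJ)/def2-SVP lowers the barrier, counted from the separated molecules, by 2.6 kcal/mol; both barriers are in electronic energy in the gas phase. Finally, set against B3LYP-D3(BJ)/def2-SVP, PBE0-D3(BJ)/def2-TZVP//B3LYP-D3(BJ)/def2-SVP moves the barrier, counted from the separated molecules, by 0.2 kcal/mol: the two values count as about the same; both barriers are in electronic energy in the gas phase.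

Where does the step lead? The path ends with a reaction energy that comes to -17.4 kcal/mol in electronic energy between the minima at the two ends of the path at ωB97M-V/def2-TZVP//B3LYP-D3(BJ)/def2-SVP in the gas phase. The calculation also has a reaction energy that comes to -14.4 kcal/mol in electronic energy between the minima at the two ends of the path at B3LYP-D3(BJ)/def2-SVP in the gas phase. It further yields a reaction energy that comes to -24.1 kcal/mol in electronic energy between the separate, relaxed molecules of the two sides at ωB97M-V/def2-TZVP//B3LYP-D3(BJ)/def2-SVP in the gas phase. The blind forecast of -21.0 kcal/mol for the reaction energy in electronic energy between the separate, relaxed molecules of the two sides at ωB97M-V/def2-TZVP//B3LYP-D3(BJ)/def2-SVP in the gas phase lies 3.1 kcal/mol over the calculated value.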